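`C[NH:7][CH:8](N)[CH:4](N)[C:3]#N`

The bonds to make and break, N7-C3 on one side and C4-C3 and C8-N7 on the other, all stand in this reaction: `C[NH:7][CH:8](N)[CH:4](N)[C:3]#N>>N/[CH:4]=[CH:8]\N.C[NH:7][C:3]#N`. A carbon-nitrogen bond forms, a carbon-carbon bond breaks, a carbon-nitrogen bond breaks and a carbon-carbon single bond becomes a double bond: this step and the other members of its class, steps that start from one molecule, taken from two public data sets and computed anew, share this pattern of bonds. The sorting looks at the changing bonds and at which of them share an atom, at nothing beyond in the molecule; the members hold up to 10 non-hydrogen atoms.

The starting material `C[NH:7][CH:8](N)[CH:4](N)[C:3]#N` is a single open chain. Its backbone is two saturated carbons, C8 and C4, joined by a single bond. C8 carries one hydrogen, an amino group and the methylamino nitrogen N7, which has one hydrogen and its methyl group. C4 carries one hydrogen, a second amino group and the cyano group, whose carbon is C3. N7 on C8 and C3 on C4 are the two ends of a four-atom chain, and the new bond N7-C3 joins those ends. At the saddle point the reacting atoms N7, C3, C4 and C8 form a ring of four atoms. The step splits the one molecule into two. C8-C4 rises to a double bond, and in the alkene `N/[CH:4]=[CH:8]\N` C4 and C8 each bear one amino group and one hydrogen, with the amino groups on the same side of the double bond as drawn. In the second product `C[NH:7][C:3]#N`, a cyanamide, C3 now bears N7 where it bore C4.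

The geometries come from B3LYP-D3(BJ)/def2-SVP; the barriers, electronic energies in the gas phase, count from the minimum at the reactant end of the path. At M06-2X/def2-TZVP this step's barrier is 57.7 kcal/mol, at ωB97M-V/def2-TZVP 56.5 kcal/mol: a move by -1.2 kcal/mol. That move has a median of +0.1 kcal/mol in its class (419 steps computed alike) and runs from -1.2 kcal/mol to +1.2 kcal/mol in eight of ten: this step lies at the lower edge of that span. In the median the class hardly moves, by +0.1 kcal/mol: what matters is the allowance; for a next step computed alike expect the barrier at ωB97M-V/def2-TZVP within 1.3 kcal/mol of its barrier at M06-2X/def2-TZVP plus the class's median: it held in eight of ten or more of these steps. Taken as it is, this step's barrier at M06-2X/def2-TZVP misses the one at ωB97M-V/def2-TZVP by 1.2 kcal/mol; once the median is added the distance is 1.3 kcal/mol (the sum: 57.8 kcal/mol): within the allowance; for this one step adding the median widens the miss. This step is one of the 419 steps counted.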